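Which groups sit on the reacting atoms of `Cc1ccc(/[N:4]=[CH:8]/[CH:3]=[CH:7]\[CH3:2])cc1>>Cc1ccc([NH:4]/[CH:8]=[CH:3]\[CH:7]=[CH2:2])cc1`? N4 carries a benzene ring with a methyl group para to nitrogen, and it is double-bonded to C8. C8 bears one hydrogen and joins the chain at C3. C3 and C7, each with one hydrogen, share the carbon-carbon double bond of the chain. C7 bears the methyl carbon C2, whose three hydrogens include H2.

The step drawn here, read from left to right, is a [1,5] sigmatropic shift of hydrogen from a methyl group, cis to the imine carbon and facing the lone pair of nitrogen, to the nitrogen of a 1-azadiene, giving a dienamine.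

Which bonds change, and between which atoms? H2-C2 breaks and H2-N4 forms. Along the chain, C8-N4 drops to a single bond, C3-C8 rises to a double bond, C7-C3 drops to a single bond and C2-C7 rises to a double bond.

What is new in the product, `[CH2:2]=[CH:7]/[CH:3]=[CH:8]\[NH:4]c1ccc(C)cc1`? N4 now bears the former H2 beside the benzene ring and C8, and C2 has become a methylene end with two hydrogens.

The geometries come from B3LYP-D3(BJ)/def2-SVP; the barriers, electronic energies in the gas phase, count from the reactant at its lowest located minimum.

At M06-2X/def2-TZVP this step's barrier is 27.8 kcal/mol, at ωB97M-V/def2-TZVP 28.7 kcal/mol: a move by +0.9 kcal/mol. The moves of 193 steps computed alike in its class have the median +0.5 kcal/mol; the middle eight tenths reach from +0.2 kcal/mol to +0.8 kcal/mol: this step lies over the upper end of that span.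

The barrier at ωB97M-V/def2-TZVP of a next step computed alike is estimated by its barrier at M06-2X/def2-TZVP with the class's median added, give or take 0.3 kcal/mol: no fewer than eight of ten counted steps lay within the allowance. The bare distance between this step's two barriers is 0.9 kcal/mol; the sum with the median is 28.3 kcal/mol, 0.4 kcal/mol the distance left: outside the allowance. This step is itself among the 193 steps counted.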